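What has to change in `C[O:2][CH2:4][C:9](C)(N)[N:5]=O` for it to fall apart into `C[C:9](N)=[CH2:4]` and `C[O:2][N:5]=O`? Reading the labels gives the list. O2-N5 forms. C9-N5 breaks, and C4-O2 breaks. C9-C4 rises to a double bond. In words: the methoxy oxygen O2 leaves the methylene carbon C4 and is taken up by the nitroso nitrogen N5, while N5 leaves the carbon C9, which keeps its methyl and its amino group. At the saddle point the reacting atoms O2, C4, C9 and N5 form a ring of four atoms.

A list of bonds says nothing about cost. How high is the barrier of this exchange, and from where is it counted? And a sceptic's further question: how does the number depend on the level that is asked? Before any energy, the convention has to be fixed: the level is B3LYP-D3(BJ)/def2-SVP in the gas phase and the energies are given in electronic energy, unless something else is named; a barrier is counted from the minimum at the reactant end of the path. The saddle point and the minima on both sides of it were optimised at that level, and each other level enters as a single point on those structures.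

What does leaving the geometry's own level do to the barrier? Taking the other two levels one after another, in electronic energy in the gas phase, the change from B3LYP-D3(BJ)/def2-SVP to M06-2X/def2-TZVP//B3LYP-D3(BJ)/def2-SVP raises the barrier, counted from the minimum at the reactant end of the path, by 17.3 kcal/mol. For the remaining level, in electronic energy in the gas phase, the change from B3LYP-D3(BJ)/def2-SVP to ωB97M-V/def2-TZVP//B3LYP-D3(BJ)/def2-SVP raises the barrier, counted from the minimum at the reactant end of the path, by 13.1 kcal/mol.

With the shifts known, what are the barriers themselves? In the same order of levels, on the geometries optimised at B3LYP-D3(BJ)/def2-SVP, the saddle point's and those of the minima on both sides, the barrier in electronic energy above the minimum at the reactant end of the path in the gas phase comes to 51.0 kcal/mol at B3LYP-D3(BJ)/def2-SVP, 68.4 kcal/mol at M06-2X/def2-TZVP and 64.2 kcal/mol at ωB97M-V/def2-TZVP.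

One question is still open: where do the two fragments lie in energy against the starting molecule? The geometry's own level yields a reaction energy in electronic energy between the minima at the two ends of the path at B3LYP-D3(BJ)/def2-SVP in the gas phase that comes to 12.8 kcal/mol. Next stands a reaction energy in electronic energy between the minima at the two ends of the path at M06-2X/def2-TZVP//B3LYP-D3(BJ)/def2-SVP in the gas phase that comes to 17.6 kcal/mol. For the final level the calculation finds a reaction energy in electronic energy between the minima at the two ends of the path at ωB97M-V/def2-TZVP//B3LYP-D3(BJ)/def2-SVP in the gas phase that comes to 15.2 kcal/mol.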